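Question: for the ring closure `C[C@@H](C[CH2:7]O)/[CH:5]=[NH+:6]\[CH-:3]N>>CC1C[CH:7](O)[CH:3](N)[NH:6][CH2:5]1`, which bonds change, in what sequence, where does the transition state lie, and how high is the barrier?

Answer. Two bonds have to be made, C7-C3 and C5-H7, and one bond has to be broken, C7-H7. The reactant `C[C@@H](C[CH2:7]O)/[CH:5]=[NH+:6]\[CH-:3]N` is an open chain. C5 is drawn with a double bond to the positively charged N6, and N6 is bonded on its other side to C3, a carbon with a formal negative charge that also bears an amino group. C7 is the carbon that carries the hydroxyl group and the hydrogen H7. It is linked to C5 through a methylene group and the carbon with the methyl group. The product `CC1C[CH:7](O)[CH:3](N)[NH:6][CH2:5]1` is a saturated six-membered ring. In it the former H7 stands on C5, C7 is bonded to C3, N6 is a neutral amine nitrogen, and the formal charges are gone. The bond C5-N6 drops to a single bond in the drawing. The reacting atoms C7, H7, C5, N6 and C3 form a ring of five atoms at the transition state.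

Three things are open. Does the hydrogen move between the carbons while the ring closes, or is there a sequence? Where on the path is the top? How high is it?

Two conventions are needed for the path: the charges are IAO charges and the bond orders are of Wiberg's kind, in the IAO basis, and energies are given in electronic energy at B3LYP-D3(BJ)/def2-SVP in the gas phase, unless something else is named, and a barrier is counted from the minimum at the reactant end of the path.

Start at the reactant end and look at where H7 stands between C7 and C5, and at the distance from C7 to C3: at 1% of the stretch of the path in which the bonds change the electronic energy at B3LYP-D3(BJ)/def2-SVP in the gas phase is 19.9 kcal/mol above the minimum at the reactant end of the path, with C7-C3 at 2.78 Å (bond order 0.03), C5-H7 at 1.89 Å (0.06), C7-H7 at 1.10 Å (0.88).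

Next comes the position of the top, where the transition state lies at 18% of the stretch of the path in which the bonds change. The three changing bonds can be inspected at that place: at 18% of the stretch of the path in which the bonds change the electronic energy at B3LYP-D3(BJ)/def2-SVP in the gas phase is 37.9 kcal/mol above the minimum at the reactant end of the path, with C7-C3 at 2.72 Å (bond order 0.22), C5-H7 at 1.33 Å (0.52), C7-H7 at 1.48 Å (0.42). For the height of the top, the path has a barrier in electronic energy above the minimum at the reactant end of the path at B3LYP-D3(BJ)/def2-SVP in the gas phase that comes to 37.9 kcal/mol. An energy evaluated on the same geometries by a second method gives a barrier in electronic energy above the minimum at the reactant end of the path at ωB97M-V/def2-TZVP//B3LYP-D3(BJ)/def2-SVP in the gas phase that comes to 38.8 kcal/mol.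

Now the sequence. For the two bonds to H7, along the path C7-H7 and C5-H7 change together. For the carbon-carbon bond against the transfer of hydrogen, along the path C5-H7 changes before C7-C3. What remains to look at beyond the top is how the closure of the ring stands once H7 has its place on C5: at 74% of the stretch of the path in which the bonds change the electronic energy at B3LYP-D3(BJ)/def2-SVP in the gas phase is 4.9 kcal/mol above the minimum at the reactant end of the path, with C7-C3 at 2.18 Å (bond order 0.67), C5-H7 at 1.11 Å (0.93), C7-H7 at 2.36 Å (0.01).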